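What happens in this step, and what margin belongs on its barrier: `CC(C)(C)[N+:2]([BH3-:4])=[C:9](C)C>>CC(C)(C)[N:2]([BH2:4])[CH:9](C)C`?

Start with the groups at the reacting atoms. N2 carries a tert-butyl group and B4; C9, joined to N2 by a double bond, carries two methyl groups; B4 carries three hydrogens, H4 among them.

As drawn, from left to right, this step is a hydride shift from boron to carbon in the Lewis adduct of a borane and an imine. The step starts from the Lewis adduct of the borane and the imine, and the B-N bond stays; the saddle point and the path are computed here for that adduct alone, in the gas phase.

The reactant `[BH3-:4][N+:2](=[C:9](C)C)C(C)(C)C` is overall neutral, with a formal plus charge on N2 and a formal minus charge on B4. H4 passes from B4 to C9: the H4-C9 bond forms and the B4-H4 bond breaks. C9-N2 drops to a single bond. The product `[BH2:4][N:2]([CH:9](C)C)C(C)(C)C` is formally uncharged at N2 and B4. In it, C9 bears the former H4 and two methyl groups, an isopropyl group on N2, and B4 bears two hydrogens.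

The geometries are those optimised in the gas phase, and a solvent model enters by single-point energies on them; the zero of every barrier is the reactant at its lowest located minimum; barriers are told in electronic energy, at B3LYP-D3(BJ)/def2-SVP. From the gas phase to a conductor-like polarizable continuum model of toluene this step's barrier goes from 21.2 kcal/mol to 22.8 kcal/mol; the shift with the change of medium is +1.6 kcal/mol. In the class as counted, 108 steps, the median shift of the barrier is +1.4 kcal/mol; eight of ten lie between +1.0 kcal/mol and +1.8 kcal/mol; this step belongs to those counted and lies within that span. As for a further step of this class, to get the barrier in the conductor-like model of toluene, add 1.4 kcal/mol to the one in the gas phase, plus or minus 0.4 kcal/mol, the span's greatest distance from the median; no error of a continuum model is in that margin, only the spread of the shift. This step's barrier by the rule is 21.2 kcal/mol plus 1.4 kcal/mol, which is 22.6 kcal/mol; computed in the conductor-like model of toluene, the barrier is 22.8 kcal/mol, so that 0.2 kcal/mol lies between the two, inside the margin; had nothing been added, 1.6 kcal/mol would lie between the two.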